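The cyclobutyl member: `[CH3:8][OH:3].C1CC([C:9](C2CC2)=[O:7])C1>>[CH2:8]=[O:3].C1CC([C@H:9](C2CC2)[OH:7])C1`. The 4-fluorophenyl member: `[CH3:8][OH:3].Fc1ccc([C:9](C2CC2)=[O:7])cc1>>[CH2:8]=[O:3].Fc1ccc([C@H:9](C2CC2)[OH:7])cc1`. The pair shown is made of two reactions of a single class: from left to right as drawn, an uncatalysed transfer of two hydrogens from an alcohol to a carbonyl group each time.

One group is swapped: the cyclobutyl member has a four-membered carbon ring on C9, and the 4-fluorophenyl member has a fluorine-bearing benzene ring there. In both members, the left-hand side is methanol, with C8 as its carbon and O3 as its oxygen, plus a ketone. C9 is the carbonyl carbon of that ketone, O7 is its oxygen, and a cyclopropyl ring sits on C9 alongside the swapped group. The right-hand side is formaldehyde, made up of C8 and O3, plus a secondary alcohol with C9 as the carbinol carbon. Bonds present on the right and absent on the left, the same in both members: H8-C9 and H3-O7. Bonds gone from the left: H8-C8 and O3-H3. C8-O3 rises to a double bond. C9-O7 drops to a single bond. Position of the swapped group, on each side of the arrow: directly on C9, an atom whose bonds change, and one bond away from O7. In the 4-fluorophenyl member, the fluorine is further off, on the ring carbon opposite the one joined to C9.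

Two reaction energies within 1.0 kcal/mol of each other are too close to call; otherwise the more negative one is named as the lower; the same structures, those optimised in the gas phase, are used in both media; the reaction energies compared are electronic ones, from the single level B3LYP-D3(BJ)/def2-SVP; either member's reaction energy is a difference between the separate, relaxed molecules of the two sides: right-hand side less left-hand side. Taken in the gas phase, the reaction energy is 12.3 kcal/mol in the cyclobutyl member's case and 14.1 kcal/mol in the 4-fluorophenyl member's; the cyclobutyl member's reaction energy is the lower of the two, by 1.8 kcal/mol. In a conductor-like polarizable continuum model of acetonitrile the cyclobutyl member shows a reaction energy of 12.9 kcal/mol, the 4-fluorophenyl member one of 14.3 kcal/mol: a difference of 1.4 kcal/mol, and the cyclobutyl member lies lower. Subtracting the cyclobutyl member's reaction energy from the 4-fluorophenyl member's gives the energy of a formal exchange: the 4-fluorophenyl member's reaction forwards, the cyclobutyl member's backwards. Between the gas phase and the conductor-like model of acetonitrile the shifts in reaction energy are +0.6 kcal/mol for the cyclobutyl member, +0.2 kcal/mol for the 4-fluorophenyl member; with its sign, the difference is +1.8 kcal/mol before and +1.4 kcal/mol after the change, 0.4 kcal/mol apart. From 215 reactions of this class 242 pairs were formed and counted: 0.5 kcal/mol is the median size of a difference's change, 0.8 kcal/mol that of a reaction energy's shift; in eight pairs out of ten the change is 1.1 kcal/mol or less; for the 153 pairs that can be ranked in the gas phase, the ranking in the conductor-like model of acetonitrile is the same in 143, reversed in none and too close to call in 10; this pair is part of that count. If a further pair from the class is to be judged, estimate the difference in the conductor-like model of acetonitrile by the one in the gas phase; eight times out of ten the two lie within 1.1 kcal/mol; the lower member stays the lower in 143 of 153 pairs that can be ranked; one reaction energy alone shifts by 0.8 kcal/mol in the median, more than the 0.5 kcal/mol of a difference but short of double; agreement between the two settings is counted; the accuracy of the continuum model is a separate matter. The rule, applied to this pair, misses by 0.4 kcal/mol, within the 1.1 kcal/mol allowed; and the cyclobutyl member keeps the lower reaction energy from the gas phase to the conductor-like model of acetonitrile.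

How often such an estimate holds was counted on some computed cases of the class; for further cases it may hold less often.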